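On the ring of the step `CO[C:7]1=[C:2](OC)[C@H:9](OC(F)(F)F)[C:6]1=O>>CO[C:7](/[C:2](OC)=[CH:9]\OC(F)(F)F)=[C:6]=O`, methoxy groups sit on C7 and on C2, the two alkene carbons. C9, bonded to C2, bears a hydrogen and a trifluoromethoxy group and is the one stereocentre as drawn. C6, bonded to C9 and to C7, carries the carbonyl oxygen.

The step drawn here, read from left to right, is an electrocyclic ring opening of a cyclobutenone to a vinylketene.

What is the ring of the reactant `CO[C:7]1=[C:2](OC)[C@H:9](OC(F)(F)F)[C:6]1=O`? It has four carbon atoms. Going round it, C7 is double-bonded to C2, C2 is singly bonded to C9, C9 is singly bonded to C6, and C6 is singly bonded to C7.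

Which ring bond is lost? C6-C9 breaks, and it is the one bond of the step that breaks. No new bond joins two atoms that were apart. The four carbons stay linked as an open chain, with C6 and C9 at its ends.

What becomes of the three remaining carbon-carbon bonds? C6-C7 rises to a double bond, C2-C9 rises to a double bond, and C7-C2 drops to a single bond.

What is new in the product `CO[C:7](=[C:6]=O)/[C:2](=[CH:9]\OC(F)(F)F)OC`? C6 is now the central carbon of a ketene unit, doubly bonded to its oxygen and to C7. C9 is now an alkene carbon bearing the same hydrogen and trifluoromethoxy group. As drawn, C7 and the oxygen of that group are cis across the new double bond. Both methoxy groups stay on their carbons.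

Geometries from B3LYP-D3(BJ)/def2-SVP; on them electronic energies in the gas phase, barriers from the reactant at its lowest located minimum. -1.4 kcal/mol: by so much this step's barrier moves from B3LYP-D3(BJ)/def2-SVP, 34.4 kcal/mol, to B3LYP-D3(BJ)/def2-TZVP, 33.0 kcal/mol. In its class, 578 steps computed alike, the same change comes to -1.3 kcal/mol in the median and to between -2.1 kcal/mol and -0.7 kcal/mol in eight of ten: this step lies inside that span. Add the class's median to a barrier at B3LYP-D3(BJ)/def2-SVP: in eight of ten or more of these steps the sum lay within 0.8 kcal/mol of the barrier at B3LYP-D3(BJ)/def2-TZVP; on a next step of the class allow for as much. On this step itself 34.4 kcal/mol with the median added gives 33.1 kcal/mol, 0.1 kcal/mol from the 33.0 kcal/mol at B3LYP-D3(BJ)/def2-TZVP: within that allowance.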